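`C[C@@:9]1(N2CCCC2)[CH:3]=[CH:5][CH2:8]1`

The bonds to be made and broken lie among the four labelled carbons C9, C3, C5 and C8 of `C[C@@:9]1(N2CCCC2)[CH:3]=[CH:5][CH2:8]1>>C/[C:9](N1CCCC1)=[CH:3]/[CH:5]=[CH2:8]`. The step drawn here, read from left to right, is an electrocyclic ring opening of a cyclobutene. The reactant, `C[C@@:9]1(N2CCCC2)[CH:3]=[CH:5][CH2:8]1`, has a four-membered carbocycle: C9, C3, C5 and C8 make up the ring in that order, and C8 closes it back onto C9. Within the ring, C3 and C5 are joined by the one carbon-carbon double bond, and each of them bears one hydrogen. C8 is a methylene carbon with two hydrogens. C9 bears no hydrogen: beside its ring bonds to C3 and C8 it holds a methyl group and the nitrogen of a pyrrolidine ring, a saturated five-membered ring of four carbons and one nitrogen. These four different substituents make C9 a stereocentre, and the reactant is drawn as a single enantiomer. The methyl group and the pyrrolidine ring stand outside the four-membered ring and keep their bonds to C9 on both sides of the arrow. The ring bond C9-C8 breaks. C9-C3 rises to a double bond. C5-C8 rises to a double bond. C3-C5 drops to a single bond. No atom leaves or joins the molecule, so reactant and product are isomers. The product, `[CH2:8]=[CH:5]/[CH:3]=[C:9](/C)N1CCCC1`, is an open-chain diene with C8 as its terminal methylene and with the nitrogen and the methyl group on a double-bonded C9. Its C9-C3 double bond is drawn with the methyl group trans to C5 and the nitrogen cis to it. Both barriers count from the reactant at its lowest located minimum, at B3LYP-D3(BJ)/def2-SVP in the gas phase, with geometries and harmonic frequencies of that level; in this class one molecule passes through the saddle point. Zero-point energy is what a molecule's vibrations keep at absolute zero; a barrier takes in its change from starting point to saddle point. This reaction's barrier: 28.5 kcal/mol in electronic energy, 26.6 kcal/mol with zero-point energy; the correction is -1.9 kcal/mol. 208 reactions of the class are counted: their median correction is -1.8 kcal/mol, and four of five run from -2.1 kcal/mol to -1.6 kcal/mol. What to try on a further reaction of the class: take off 1.8 kcal/mol, allow a margin of 0.3 kcal/mol; at least four cases in five stayed inside that. For this reaction the median correction gives 26.7 kcal/mol, the computed barrier 26.6 kcal/mol: a gap of 0.1 kcal/mol, inside the margin.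

How often such an estimate holds was counted on some computed cases of the class; for further cases it may hold less often.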